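The bonds to make and break, in `[H]/N=[CH:1]/[N:9](O)[C:2](C)=O>>C[CH:2]=O.N=[C:1]=[N:9]O`: C2-H1 forms, C1-H1 breaks and N9-C2 breaks. A carbon-hydrogen bond forms, a carbon-hydrogen bond breaks, a carbon-nitrogen bond breaks and a carbon-nitrogen single bond becomes a double bond: this step and the other members of its class, steps that start from one molecule, taken from two public data sets and computed anew, share this pattern of bonds. Membership goes by the changing bonds and by which of them share an atom, not by what else the molecule bears; the largest member has 10 non-hydrogen atoms.

Start with the single molecule on the left, which is open-chain and uncharged. N9 carries three groups: a hydroxyl group, an acetyl group attached through its carbonyl carbon C2, and the carbon C1. C2 bears the carbonyl oxygen and a methyl group. C1 bears the hydrogen H1 and is double-bonded to an imine nitrogen, and that nitrogen carries a hydrogen of its own. C1 and C2 are both bonded to N9, which leaves H1 and C2 as the reacting atoms each attached to a single partner among the other three. H1 changes hands, and N9-C1 rises to a double bond. At the saddle point the reacting atoms C1, H1, C2 and N9 form a ring of four atoms. Two molecules come out. One is acetaldehyde, `C[CH:2]=O`, in which C2 now bears the former H1 beside its oxygen and methyl group. The other is the carbodiimide `N=[C:1]=[N:9]O`, in which C1 is double-bonded to both nitrogens and bears no hydrogen.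

Both barriers count from the minimum at the reactant end of the path, at B3LYP-D3(BJ)/def2-SVP, with geometries and harmonic frequencies of that level, as an ideal gas at 298.15 K and 1 atm; in this class one molecule passes through the saddle point. From electronic to Gibbs free energy a barrier adds three changes: zero-point energy, thermal enthalpy, and entropy times minus the temperature. -5.9 kcal/mol: that is the correction of this step, whose barrier is 78.2 kcal/mol in electronic energy and 72.3 kcal/mol in free energy. A lone molecule gives up neither its translation nor much of its rotation on the way up, so the entropy term stays small: -1.4 kcal/mol. 83 of this class's steps give a median correction of -3.5 kcal/mol; their middle four fifths span -5.1 kcal/mol to -2.4 kcal/mol; the step told here lies under that range. Taking 3.5 kcal/mol off the electronic barrier of each of these steps gave the one in free energy to within 1.6 kcal/mol in at least four cases in five: the margin to keep. What the median correction gives here, 74.7 kcal/mol, misses the computed 72.3 kcal/mol by 2.4 kcal/mol: outside the margin.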